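In `F[C:7]1=[CH:9][C@@H:3]([SiH3:1])[CH:5]=[CH:6]1>>F[C:7]1=[CH:6][C@H:5]([SiH3:1])[CH:3]=[CH:9]1`, the ring on the left has five carbon atoms and carries a silyl group on C3, which also bears one hydrogen. The neighbours of C3 in the ring are C5 and C9. A fluorine atom stands on C7, which is joined to C9 and to C6 and lies two bonds from C3 and two bonds from C5. The double bonds of the reactant are C5-C6 and C7-C9. On the right, the silyl group stands on C5, and the fluorine atom is still on C7. Apart from the labels, the two drawn molecules have one connectivity and opposite handedness at the carbon bearing the silyl group: they are mirror images. The step drawn here, read from left to right, is a [1,5]-sigmatropic shift of a silyl group around a cyclopentadiene ring.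

Four bonds of the ring and the two bonds to silicon take part. Si1-C5 forms and Si1-C3 breaks. C3-C9 rises to a double bond, and so does C6-C7. C5-C6 drops to a single bond, and so does C7-C9.

The saddle point of this step and the minima on both sides were optimised at B3LYP-D3(BJ)/def2-SVP in the gas phase, and every other level named below is a single point on those geometries. How high is the barrier, what energy separates the two sides, and how far do these numbers differ from level to level? Energies are given in electronic energy at B3LYP-D3(BJ)/def2-SVP in the gas phase, unless something else is named, and a barrier is counted from the reactant at its lowest located minimum. For the passage of the silyl group from C3 to C5, the calculation finds a barrier in electronic energy above the reactant at its lowest located minimum at B3LYP-D3(BJ)/def2-SVP in the gas phase that comes to 14.9 kcal/mol. The two sides are separated by a reaction energy of 0.0 kcal/mol in electronic energy between the separate, relaxed molecules of the two sides at B3LYP-D3(BJ)/def2-SVP in the gas phase.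

The first single point comes next. What does it give for the silyl shift? The step here has a barrier in electronic energy above the reactant at its lowest located minimum at M06-2X/6-311+G(d,p)//B3LYP-D3(BJ)/def2-SVP in the gas phase that comes to 13.3 kcal/mol. For the two sides there stands a reaction energy of 0.0 kcal/mol in electronic energy between the separate, relaxed molecules of the two sides at M06-2X/6-311+G(d,p)//B3LYP-D3(BJ)/def2-SVP in the gas phase. In electronic energy in the gas phase, the change from B3LYP-D3(BJ)/def2-SVP to M06-2X/6-311+G(d,p)//B3LYP-D3(BJ)/def2-SVP lowers the barrier, counted from the reactant at its lowest located minimum, by 1.6 kcal/mol.

The next single point changes the basis set from the one just used. The step now has a barrier in electronic energy above the reactant at its lowest located minimum at M06-2X/def2-TZVP//B3LYP-D3(BJ)/def2-SVP in the gas phase that comes to 12.6 kcal/mol. The two sides stand at a reaction energy of 0.0 kcal/mol in electronic energy between the separate, relaxed molecules of the two sides at M06-2X/def2-TZVP//B3LYP-D3(BJ)/def2-SVP in the gas phase. In electronic energy in the gas phase, the change from B3LYP-D3(BJ)/def2-SVP to M06-2X/def2-TZVP//B3LYP-D3(BJ)/def2-SVP lowers the barrier, counted from the reactant at its lowest located minimum, by 2.3 kcal/mol.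

The last single point has the basis set of the geometry's own level and another functional. What remains to be read for the silyl shift is its barrier, its reaction energy and its shift. The step here comes with a barrier in electronic energy above the reactant at its lowest located minimum at PBE0-D3(BJ)/def2-SVP//B3LYP-D3(BJ)/def2-SVP in the gas phase that comes to 12.6 kcal/mol. The two sides stand at a reaction energy of 0.0 kcal/mol in electronic energy between the separate, relaxed molecules of the two sides at PBE0-D3(BJ)/def2-SVP//B3LYP-D3(BJ)/def2-SVP in the gas phase. In electronic energy in the gas phase, the change from B3LYP-D3(BJ)/def2-SVP to PBE0-D3(BJ)/def2-SVP//B3LYP-D3(BJ)/def2-SVP lowers the barrier, counted from the reactant at its lowest located minimum, by 2.3 kcal/mol.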